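A pyridyl ring and a methyl-bearing alkene unit flank the diazo carbon in the reaction as drawn, `C[C:6](=[CH2:2])[C:5](c1cccnc1)=[N+:3]=[N-:9]>>C[C:6]1=[C:5](c2cccnc2)[N:3]=[N:9][CH2:2]1`.

As drawn, from left to right, this step is a 1,5-electrocyclisation of a vinyldiazo compound to a 3H-pyrazole.

In the reactant, `C[C:6](=[CH2:2])[C:5](c1cccnc1)=[N+:3]=[N-:9]`, C5 is the diazo carbon: it bears the pyridyl ring, attached through a ring carbon that is separated from the ring nitrogen by one further ring carbon, and it is joined by a single bond to C6. C6 bears a methyl group and is doubly bonded to C2, a methylene end with two hydrogens and no other substituent. Within the diazo unit, N3 carries the formal positive charge and the terminal N9 the formal negative charge. The product, `C[C:6]1=[C:5](c2cccnc2)[N:3]=[N:9][CH2:2]1`, carries no formal charges. One new bond is drawn: C2-N9 forms, joining the methylene end to the terminal nitrogen. C2-C6 and C5-N3 each drop to a single bond, and C6-C5 rises to a double bond. The ring of the product has five members. The methyl group and the pyridyl ring stand on the two carbons of its carbon-carbon double bond, and C2 is the one ring atom that bears hydrogens.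

A solvent model enters by single points alone, on the geometries optimised in the gas phase; every barrier is taken from the reactant at its lowest located minimum; all barriers rest on electronic energies from B3LYP-D3(BJ)/def2-SVP.

This step's barrier stands at 23.9 kcal/mol in a conductor-like polarizable continuum model of acetonitrile and at 23.3 kcal/mol in the SMD (solvation model based on density) continuum model of acetonitrile; the shift with the change of model is -0.6 kcal/mol.

Taking the 97 counted steps of the class together, the shift of the barrier has -0.6 kcal/mol as its median and -0.7 kcal/mol to -0.3 kcal/mol as the span of eight in ten; this step belongs to those counted and lies within that span.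

When a further step of the class is taken up, the barrier in the conductor-like model of acetonitrile less 0.6 kcal/mol serves as the estimate of the one in the SMD model of acetonitrile; the margin that goes with the estimate is 0.3 kcal/mol, the span's greatest distance from the median; the margin speaks of the shift alone and leaves open whether either model is right.

Put to this step, the rule gives 23.9 kcal/mol less 0.6 kcal/mol, or 23.3 kcal/mol: to the tenth the barrier computed in the SMD model of acetonitrile; had nothing been taken off, 0.6 kcal/mol would lie between the two.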